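At the reactant end of the path stands `O=C[C:5]([O:3][CH:2]=O)=[CH2:1]`, with every bond as drawn. C5 carries three things: the terminal methylene carbon C1, joined to it by a double bond; an aldehyde group; and the oxygen O3, which in turn holds the formyl carbon C2. The product is `O=C[C:5](=[O:3])[CH2:1][CH:2]=O`. Reading the two structures side by side gives the whole bookkeeping of the step, `O=C[C:5]([O:3][CH:2]=O)=[CH2:1]>>O=C[C:5](=[O:3])[CH2:1][CH:2]=O`. The formyl group leaves oxygen and arrives at carbon: C2-O3 breaks and C2-C1 forms. Within the three-atom unit that passes the group along, C5-O3 rises to a double bond and C5-C1 drops to a single bond. The reacting atoms C1, C5, O3 and C2 form a ring of four atoms at the transition state, and the aldehyde group on C5 is drawn alike on both sides.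

Several things remain open once the structures have been read. Where on the path does the transition state lie? Does the migration pass through one stage or through several? How far has each of the two bonds to C2 come at a given point? And how high is the barrier for a shift through so small a ring?

Two conventions are needed. For the electronic description, by bond order is meant the Wiberg bond order in the IAO basis, by charge the IAO charge. For the energies, the level is B3LYP-D3(BJ)/def2-SVP in the gas phase and the energies are given in electronic energy, unless something else is named; a barrier is counted from the minimum at the reactant end of the path.

The place to look at the start is the formyl carbon, still held by O3 and facing C1 across the ring: at 1% of the stretch of the path in which the bonds change the electronic energy at B3LYP-D3(BJ)/def2-SVP in the gas phase is 12.1 kcal/mol above the minimum at the reactant end of the path, with C2-C1 at 2.51 Å (bond order 0.03), C2-O3 at 1.40 Å (0.93).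

From here on, the quantities to watch are the two distances to C2 and their bond orders. As to the form of the path, the path runs in one stage. On its location, the transition state lies at 52% of the stretch of the path in which the bonds change, and judged by how far the bond changes have come, the transition state is central. For the two bonds to C2 taken singly, C2-O3 reaches half of its change at 48% of the stretch of the path in which the bonds change, while C2-C1 reaches half of its change at 55% of that stretch.

Beyond the saddle point the same two contacts of C2 are again the ones to inspect, now on the product side: at 76% of the stretch of the path in which the bonds change the electronic energy at B3LYP-D3(BJ)/def2-SVP in the gas phase is 31.4 kcal/mol above the minimum at the reactant end of the path, with C2-C1 at 1.80 Å (bond order 0.78), C2-O3 at 2.04 Å (0.17).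

What remains is the height of the step. The path's own top corresponds to a barrier of 46.8 kcal/mol in electronic energy above the minimum at the reactant end of the path at B3LYP-D3(BJ)/def2-SVP in the gas phase. A single-point evaluation on the same geometries yields a barrier of 47.8 kcal/mol in electronic energy above the minimum at the reactant end of the path at ωB97M-V/def2-TZVP//B3LYP-D3(BJ)/def2-SVP in the gas phase.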